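In the reactant `COC(=O)O[C:5](=[CH2:2])[CH2:3][O:9][C:7](OC)=[CH2:8]` the six reacting atoms form an open chain running C8, C7, O9, C3, C5, C2. C7 carries a methoxy group beside O9 and is doubly bonded to the methylene end C8. C5 carries the oxygen of a methyl carbonate group and is doubly bonded to the methylene end C2. To reach `COC(=O)O[C:5]([CH2:2][CH2:8][C:7](OC)=[O:9])=[CH2:3]`, C8-C2 forms and O9-C3 breaks. C7-O9 rises to a double bond, and C3-C5 rises to a double bond. C8-C7 drops to a single bond, and C5-C2 drops to a single bond. At the transition state the reacting atoms close a ring of six atoms in a boat shape.

The forecaster reasoned that the methoxy group on C7 should bring the barrier below that of a plain vinyl ether. It reasoned that the carbonate oxygen on C5 would neither strongly help nor hinder the exchange of alkene positions. The boat shape was expected to cost some energy over the chair, so the forecaster expected a barrier somewhat above its chair estimate. For the reaction energy, the forecaster argued that an ester carbonyl group replacing the double bond of the ketene acetal should be a large gain, so that the step should release much energy.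

For the energies, what follows is electronic energy at ωB97M-V/def2-TZVP on geometries from B3LYP-D3(BJ)/def2-SVP in the gas phase wherever nothing else is named, with each barrier counted from the reactant at its lowest located minimum. For this saddle point the calculation gives a barrier in electronic energy above the reactant at its lowest located minimum at ωB97M-V/def2-TZVP//B3LYP-D3(BJ)/def2-SVP in the gas phase that comes to 29.3 kcal/mol. On the height of the climb, the blind forecast of 27.0 kcal/mol for the barrier in electronic energy above the reactant at its lowest located minimum at ωB97M-V/def2-TZVP//B3LYP-D3(BJ)/def2-SVP in the gas phase came out 2.3 kcal/mol too low. The two sides of the step are separated by a reaction energy in electronic energy between the separate, relaxed molecules of the two sides at ωB97M-V/def2-TZVP//B3LYP-D3(BJ)/def2-SVP in the gas phase that comes to -38.3 kcal/mol. The blind forecast of -24.0 kcal/mol for the reaction energy in electronic energy between the separate, relaxed molecules of the two sides at ωB97M-V/def2-TZVP//B3LYP-D3(BJ)/def2-SVP in the gas phase came out 14.3 kcal/mol too high.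

The starting point is a matter of choice. The same saddle point also has a barrier in electronic energy above the minimum at the reactant end of the path at ωB97M-V/def2-TZVP//B3LYP-D3(BJ)/def2-SVP in the gas phase that comes to 26.7 kcal/mol. The level of theory can be varied as well: keeping the structures of the saddle point and of the minima on both sides as B3LYP-D3(BJ)/def2-SVP gave them, the barrier in electronic energy above the reactant at its lowest located minimum in the gas phase is 22.4 kcal/mol at B3LYP-D3(BJ)/def2-SVP, 25.1 kcal/mol at B3LYP/6-31G(d), 29.4 kcal/mol at ωB97X-D/def2-TZVP and 29.3 kcal/mol at ωB97M-V/def2-TZVP. Among the shifts, set against B3LYP-D3(BJ)/def2-SVP, B3LYP/6-31G(d)//B3LYP-D3(BJ)/def2-SVP raises the barrier, counted from the reactant at its lowest located minimum, by 2.7 kcal/mol, both in electronic energy in the gas phase. For the other functional, set against B3LYP-D3(BJ)/def2-SVP, ωB97X-D/def2-TZVP//B3LYP-D3(BJ)/def2-SVP raises the barrier, counted from the reactant at its lowest located minimum, by 7.0 kcal/mol, both in electronic energy in the gas phase.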